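Look at the reaction as drawn, and you have the whole case in front of you: `CC[N:3]=[N+:9]=[N-:5].N#C[C:8](C#N)=[CH2:6]>>CC[N:3]1[N:9]=[N:5][CH2:6][C:8]1(C#N)C#N`. Which groups sit on the reacting atoms? N3 carries the ethyl group, C8 carries two cyano groups, and C6 is a methylene end. Two bonds form, N3-C8 and N5-C6, and the product is a ring of five atoms.

Now make the one change. The second azide is `N#Cc1ccc([N:3]=[N+:9]=[N-:5])cc1`, with a 4-cyanophenyl group in place of the ethyl group, and the partner `C=C(C#N)C#N` stays as it is. Where does the change sit? You will find it directly on N3, one of the atoms that gains a bond.

What would you expect from the structures alone? The forecaster reasoned that the azide would act as the electron-rich partner toward this electron-poor alkene. It expected the aryl ring to pull density away from N3, and it expected the para cyano group to strengthen that pull. It thought the aryl azide would be the poorer donor and the slower partner. The forecaster concluded that the ethyl member would have the lower barrier. It guessed a figure for the gap as well.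

Unless something else is named, barriers are counted from the separated molecules and given in electronic energy, in the gas phase, at ωB97M-V/def2-TZVP//B3LYP-D3(BJ)/def2-SVP. The blind forecast that the ethyl member would have the lower barrier holds: the barrier in electronic energy above the separated molecules at ωB97M-V/def2-TZVP//B3LYP-D3(BJ)/def2-SVP in the gas phase for the 4-cyanophenyl member, 19.2 kcal/mol, is higher than that for the ethyl member, 15.9 kcal/mol. As for the size of the gap, the blind forecast of 3.0 kcal/mol for the gap by which the ethyl member would lie below the other, both barriers taken in electronic energy above the separated molecules at ωB97M-V/def2-TZVP//B3LYP-D3(BJ)/def2-SVP in the gas phase, came out 0.3 kcal/mol too small, which counts as a hit. So what has the change on N3 done to the barrier? The barrier in electronic energy above the separated molecules at ωB97M-V/def2-TZVP//B3LYP-D3(BJ)/def2-SVP in the gas phase of the 4-cyanophenyl member lies 3.3 kcal/mol above that of the ethyl member.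

Now open up the two transition states, one bond at a time. By bond order is meant the Wiberg bond order in the IAO basis, by charge the IAO charge, at B3LYP-D3(BJ)/def2-SVP. The change sits on N3. The bond to ask about next is therefore the one that N3 forms, N3-C8. How long is it in each member? N3-C8 at the transition state of the ethyl member, 2.26 Å, is shorter than that bond at the transition state of the 4-cyanophenyl member, 2.31 Å. And how does it stand against its partner bond in each member? At the transition state of the ethyl member, N3-C8 is less advanced than N5-C6, and N5-C6 is further along than N3-C8 at the transition state of the 4-cyanophenyl member. Where on the path do these structures sit? The transition state is early in both members.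

What about the reacting atoms themselves? The two members are about the same in the N5-C6 distance, the charge on N3, the charge on C8 and the charge on C6, all at the transition state. Now turn to the terminal nitrogen of the azide: the charge on N5 at the transition state of the ethyl member, -0.15 e, is more negative than that at the transition state of the 4-cyanophenyl member, -0.12 e.

Where does the step end? The reaction energy in electronic energy between the separate, relaxed molecules of the two sides at ωB97M-V/def2-TZVP//B3LYP-D3(BJ)/def2-SVP in the gas phase for the 4-cyanophenyl member, -19.6 kcal/mol, is higher than that for the ethyl member, -24.1 kcal/mol. Take one more look at the barriers, and compare this pair with the values you have already seen: the barrier in electronic energy above the separated molecules at B3LYP-D3(BJ)/def2-SVP in the gas phase for the ethyl member, 9.8 kcal/mol, is lower than that for the 4-cyanophenyl member, 12.2 kcal/mol.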